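Notes to self on the ring closure of `C[C:3](C)=[N:6]O[CH:4]=[O:7]` to `CC1(C)O[C@H]2ON21`. The forecaster could see the two drawn structures, the list of bonds that change, and the method to be used. No energy, no length and no bond order of the calculation was available to it.

What the drawing says: N6 and C4 are already linked through the oxime oxygen. When the new bond C4-N6 forms, a three-membered ring closes. When the new bond C3-O7 forms, a four-membered ring closes that shares the C4-N6 edge. In the drawn structures C4-O7 drops to a single bond and C3-N6 drops to a single bond. The reacting atoms C3, N6, C4 and O7 make up a ring of four atoms at the transition state.

Now the forecast. The forecaster reasoned that joining two polar double bonds across each other has no easy route, so the barrier should be very high. It reasoned that the lone pair on N6 is the best nucleophile present and that C4 is the most electrophilic centre, so C4-N6 should be the more advanced bond at the transition state. The forecaster thought that the two methyl groups make C3 less electrophilic, so C3-O7 should trail. The forecaster judged the fused bicyclic product to be much less stable than the reactant, so the transition state should look like the product and come late.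

Then the calculation, geometry to start with. The saddle point has lengths of 1.52 Å for C4-N6 and 2.13 Å for C3-O7 at the transition state. For reference, the closed product has C4-N6 measuring 1.44 Å at the product end of the path and C3-O7 measuring 1.47 Å.

A word on definitions: bond orders are Wiberg bond orders in the IAO basis and charges are IAO charges, at B3LYP-D3(BJ)/def2-SVP. The calculation gives C4-N6 with a bond order of 0.73 at the transition state and C3-O7 with a bond order of 0.30. The two former double bonds appear as C4-O7 with a bond order of 1.35 and C3-N6 with a bond order of 1.24. In terms of progress, C4-N6 has made 77% of its change in bond order, while C3-O7 has made 34% of its change in bond order. As for the course of the path, along the path the bonds change in one stage, and along the path C4-N6 changes before C3-O7.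

The charges tell where the polarisation goes. The calculation gives a charge of -0.43 e on O7 at the reactant end of the path and a charge of 0.20 e on C3. At the saddle point it gives a charge of -0.56 e on O7 at the transition state and a charge of 0.36 e on C3.

Now the energies, and the convention for them: energies are given in electronic energy at M06-2X/def2-TZVP//B3LYP-D3(BJ)/def2-SVP in the gas phase, unless something else is named, and a barrier is counted from the minimum at the reactant end of the path. The calculation gives a 66.2 kcal/mol barrier in electronic energy above the minimum at the reactant end of the path at M06-2X/def2-TZVP//B3LYP-D3(BJ)/def2-SVP in the gas phase. For the whole step it gives a reaction energy of 34.9 kcal/mol in electronic energy between the minima at the two ends of the path at M06-2X/def2-TZVP//B3LYP-D3(BJ)/def2-SVP in the gas phase.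

Verdicts, item by item. On the height of the climb: the blind forecast of 50.0 kcal/mol for the barrier in electronic energy above the minimum at the reactant end of the path at M06-2X/def2-TZVP//B3LYP-D3(BJ)/def2-SVP in the gas phase came out 16.2 kcal/mol too low. On the bond that closes the three-membered ring: the blind forecast of 1.78 Å for C4-N6 at the transition state came out 0.26 Å too long. On the bond that closes the four-membered ring: the forecast of 2.00 Å for C3-O7 came out 0.13 Å too short, which counts as a hit. For the position along the path, the two forming bonds have made 55% of their change in bond order on average. On that last item: the blind forecast that the transition state would be late does not hold: the transition state is central.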